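Before any number is quoted, what has to happen to the atoms? In `CC(C)(C)[C@H:6]([O:9][CH:3]=[CH2:7])[CH:2]=[CH2:4]` one new bond, C7-C4, forms between the two terminal methylene carbons, and one old bond, O9-C6, breaks at the carbon that bears the tert-butyl group. The drawn structures show the remaining changes. C3-O9 rises to a double bond, and the vinyl ether oxygen ends as the oxygen of an aldehyde. C6-C2 rises to a double bond. C7-C3 drops to a single bond. C2-C4 drops to a single bond. The product is `CC(C)(C)/[CH:6]=[CH:2]/[CH2:4][CH2:7][CH:3]=[O:9]`.

What shape does the saddle point take? The reacting atoms C7, C3, O9, C6, C2 and C4 form a ring of six atoms, and the calculation finds it as a chair.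

How high is the climb to that chair? A careful reader asks at once what such a number refers to: which kind of energy, counted from where, by which method, in which surroundings. The convention comes ahead of any value: the level is ωB97M-V/def2-TZVP//B3LYP-D3(BJ)/def2-SVP in the gas phase and the energies are given in electronic energy, unless something else is named; a barrier is counted from the reactant at its lowest located minimum. Under it, the step has a 31.3 kcal/mol barrier in electronic energy above the reactant at its lowest located minimum at ωB97M-V/def2-TZVP//B3LYP-D3(BJ)/def2-SVP in the gas phase.

Is that the only number this saddle point can carry? The geometries can be kept and the energy evaluated again by other methods. Done that way, with the saddle point and the minima on both sides kept as optimised at B3LYP-D3(BJ)/def2-SVP, the barrier in electronic energy above the reactant at its lowest located minimum in the gas phase comes to 25.6 kcal/mol at B3LYP-D3(BJ)/def2-SVP, 32.4 kcal/mol at M06-2X/6-31G(d), 32.8 kcal/mol at ωB97X-D/def2-SVP and 31.3 kcal/mol at ωB97M-V/def2-TZVP.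

How does each of these stand against the method that produced the geometries? For one of them, set against B3LYP-D3(BJ)/def2-SVP, M06-2X/6-31G(d)//B3LYP-D3(BJ)/def2-SVP raises the barrier, counted from the reactant at its lowest located minimum, by 6.9 kcal/mol, both in electronic energy in the gas phase. For another, set against B3LYP-D3(BJ)/def2-SVP, ωB97X-D/def2-SVP//B3LYP-D3(BJ)/def2-SVP raises the barrier, counted from the reactant at its lowest located minimum, by 7.2 kcal/mol, both in electronic energy in the gas phase.

The surroundings remain to be asked about. What does a continuum around the molecule do to the climb? With the weakly polar medium in its conductor-like form, going from the gas phase to a conductor-like polarizable continuum model of toluene at B3LYP-D3(BJ)/def2-SVP, in electronic energy, moves the barrier, counted from the reactant at its lowest located minimum, by 0.5 kcal/mol, which counts as about the same. With the other model of that medium, going from the gas phase to the SMD (solvation model based on density) continuum model of toluene at B3LYP-D3(BJ)/def2-SVP, in electronic energy, moves the barrier, counted from the reactant at its lowest located minimum, by 0.8 kcal/mol, which counts as about the same. And for the polar medium, going from the gas phase to the SMD (solvation model based on density) continuum model of acetonitrile at B3LYP-D3(BJ)/def2-SVP, in electronic energy, lowers the barrier, counted from the reactant at its lowest located minimum, by 1.1 kcal/mol.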